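`C/[CH:5]=[S+:3]/[O-:2].CC(=O)[C:7]#[CH:6]`

A methyl group and a hydrogen sit on C5 of the sulfine, and an acetyl group sits on C7 of the alkyne, whose other end, C6, bears a hydrogen: `C/[CH:5]=[S+:3]/[O-:2].CC(=O)[C:7]#[CH:6]>>CC(=O)[C:7]1=[CH:6][C@@H:5](C)[S:3][O:2]1`. The step drawn here, read from left to right, is a 1,3-dipolar cycloaddition of a sulfine (a thiocarbonyl oxide) to an alkyne. In `C/[CH:5]=[S+:3]/[O-:2]`, C5 is double-bonded to S3, S3 carries a formal positive charge, and O2, singly bonded to S3, carries a formal negative charge. The methyl group on C5 and O2 on S3 are drawn on opposite sides of the C5-S3 double bond. The chain C5, S3, O2 has three atoms, and its two ends are the atoms that take up new bonds. In `CC(=O)[C:7]#[CH:6]`, C6 and C7 share a triple bond, and the acetyl group on C7 stays intact as drawn. Two bonds form: C5-C6 joins the methyl-bearing carbon of the sulfine to the hydrogen-bearing end of the alkyne, and O2-C7 joins the oxygen to the acetyl-bearing end. C5-S3 drops to a single bond, and C6-C7 drops to a double bond. S3-O2 is drawn as a single bond on both sides of the arrow. At the saddle point, the reacting atoms O2, S3, C5, C6 and C7 form a ring of five atoms. The product `CC(=O)[C:7]1=[CH:6][C@@H:5](C)[S:3][O:2]1` holds a new five-membered ring and is drawn with formal charges on none of its atoms; C5 is now a stereocentre bearing the methyl group and a hydrogen, S3 has two single bonds, and C7 bears O2 and the acetyl group. Counted from the separated molecules: electronic energies, gas phase, geometries from B3LYP-D3(BJ)/def2-SVP throughout. 0.0 kcal/mol: by so much this step's barrier moves from M06-2X/def2-TZVP, 17.1 kcal/mol, to ωB97M-V/def2-TZVP, 17.1 kcal/mol. Eight of ten of the 511 steps of its class computed alike show a move between -1.1 kcal/mol and +0.2 kcal/mol, with a median of -0.5 kcal/mol: this step lies inside that span. The class's median move, -0.5 kcal/mol, is small: what counts on a next step of this class computed alike is the allowance: the barrier at M06-2X/def2-TZVP with the median added came within 0.7 kcal/mol of the barrier at ωB97M-V/def2-TZVP in eight of ten or more of these steps. For this step the sum is 16.6 kcal/mol and the barrier at ωB97M-V/def2-TZVP 17.1 kcal/mol: 0.5 kcal/mol apart, within the allowance.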